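Two bonds have to be made in `CC[CH:2]=[N+:1]=[N-:3].C[C:6]#[C:9]CO>>CC[C@H:2]1[N:1]=[N:3][C:6](C)=[C:9]1CO`: C2-C9 and N3-C6. C2-N1 drops to a single bond. C9-C6 is drawn as a triple bond in `C[C:6]#[C:9]CO` and as a double bond in `CC[C@H:2]1[N:1]=[N:3][C:6](C)=[C:9]1CO`. In `CC[CH:2]=[N+:1]=[N-:3]`, C2 carries the ethyl group and a hydrogen, N1 the positive formal charge and N3 the negative one. In `C[C:6]#[C:9]CO`, C6 carries the methyl group and C9 the hydroxymethyl group. The drawn product is a ring of five atoms: C2, N1, N3, C6 and C9.

As drawn, from left to right, this step is a 1,3-dipolar cycloaddition of a diazo compound to an alkyne.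

At which level was the saddle point found? The saddle point and the minima on both sides were optimised at B3LYP-D3(BJ)/def2-SVP in the gas phase. At the saddle point, the reacting atoms form a ring of five atoms. Every other level named below is a single point on those geometries. Energies are given in electronic energy at B3LYP-D3(BJ)/def2-SVP in the gas phase and a barrier is counted from the separated molecules, unless something else is named.

How high is the saddle point, and what does the whole step come to? For the climb to the saddle point, the calculation finds a barrier of 11.0 kcal/mol at B3LYP-D3(BJ)/def2-SVP in the gas phase, in electronic energy, above the separated molecules. The whole step, from `CCC=[N+]=[N-]` and `CC#CCO` to `CC[C@H]1N=NC(C)=C1CO`, comes out with a reaction energy of -57.2 kcal/mol at B3LYP-D3(BJ)/def2-SVP in the gas phase, in electronic energy, between the separate, relaxed molecules of the two sides.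

What do these two numbers become at another level? Take M06-2X/6-31G(d) on the optimised structures. This single point has a barrier of 12.4 kcal/mol at M06-2X/6-31G(d)//B3LYP-D3(BJ)/def2-SVP in the gas phase, in electronic energy, above the separated molecules. For the whole step it has a reaction energy of -62.0 kcal/mol at M06-2X/6-31G(d)//B3LYP-D3(BJ)/def2-SVP in the gas phase, in electronic energy, between the separate, relaxed molecules of the two sides. Going from B3LYP-D3(BJ)/def2-SVP to M06-2X/6-31G(d)//B3LYP-D3(BJ)/def2-SVP, in electronic energy in the gas phase, raises the barrier, counted from the separated molecules, by 1.4 kcal/mol.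

What happens when the basis set changes and the functional stays? The next level to ask is M06-2X/6-311+G(d,p). Its single point on the optimised structures has a barrier of 13.6 kcal/mol at M06-2X/6-311+G(d,p)//B3LYP-D3(BJ)/def2-SVP in the gas phase, in electronic energy, above the separated molecules. The whole step stands at a reaction energy of -56.5 kcal/mol at M06-2X/6-311+G(d,p)//B3LYP-D3(BJ)/def2-SVP in the gas phase, in electronic energy, between the separate, relaxed molecules of the two sides. Going from B3LYP-D3(BJ)/def2-SVP to M06-2X/6-311+G(d,p)//B3LYP-D3(BJ)/def2-SVP, in electronic energy in the gas phase, raises the barrier, counted from the separated molecules, by 2.6 kcal/mol.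

And with another functional and another basis set? The last level to ask is again a single point on the optimised structures. For the saddle point it has a barrier of 14.3 kcal/mol at ωB97M-V/def2-TZVP//B3LYP-D3(BJ)/def2-SVP in the gas phase, in electronic energy, above the separated molecules. For the whole step it has a reaction energy of -59.0 kcal/mol at ωB97M-V/def2-TZVP//B3LYP-D3(BJ)/def2-SVP in the gas phase, in electronic energy, between the separate, relaxed molecules of the two sides. Going from B3LYP-D3(BJ)/def2-SVP to ωB97M-V/def2-TZVP//B3LYP-D3(BJ)/def2-SVP, in electronic energy in the gas phase, raises the barrier, counted from the separated molecules, by 3.3 kcal/mol.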